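`Clc1cccc([C:4]#[N+:10][CH-:1][C:5]2=[C:6]([CH3:8])CCC2)c1`

At the reactant end of the path, H8 is bonded to the methyl carbon C8, and C4 carries no hydrogen. The change as drawn is `Clc1cccc([C:4]#[N+:10][CH-:1][C:5]2=[C:6]([CH3:8])CCC2)c1>>Clc1cccc(/[CH:4]=[N:10]/[CH:1]=[C:5]2/CCC[C:6]2=[CH2:8])c1`. The step drawn here, read from left to right, is a [1,6] shift of hydrogen from a methyl group, cis to the dipole on the far carbon of the vinyl group, to the nitrile carbon of a C-vinyl nitrile ylide, giving a 2-azatriene.

Read the left side atom by atom. C4 is the nitrile carbon: it bears a benzene ring with a chlorine meta to it, and it is triple-bonded to N10. N10 has the formal plus charge and is joined to C1. C1 has the formal minus charge, carries one hydrogen and is joined to C5. C5 belongs to a five-membered ring and is double-bonded to C6, the other alkene carbon of that ring. The three remaining ring atoms are methylene carbons. C6 carries the methyl group, whose carbon is C8. Counting along the chain C8, C6, C5, C1, N10, C4 gives six atoms, and H8 goes from one end of this chain to the other.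

On the right side the formal charges are gone and C8 is a methylene carbon. H8-C4 forms and H8-C8 breaks. C8-C6 rises to a double bond, C5-C1 rises to a double bond, C6-C5 drops to a single bond, and C4-N10 drops from a triple to a double bond.

For the energies, what follows is electronic energy at B3LYP-D3(BJ)/def2-SVP in the gas phase, with each barrier counted from the minimum at the reactant end of the path, wherever nothing else is named. For the bonds, the bond orders are of Wiberg's kind, in the IAO basis. Where do H8-C8 and H8-C4 stand at a point short of the transition state, and at what energy? 27% of the way along the stretch of the path in which the bonds change, the electronic energy at B3LYP-D3(BJ)/def2-SVP in the gas phase lies 6.8 kcal/mol above the minimum at the reactant end of the path; H8-C4 measures 1.95 Å (bond order 0.08), H8-C8 measures 1.12 Å (0.87).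

Where does the transition state lie? The transition state comes at 63% of the stretch of the path in which the bonds change. The path has a single stage.

How far have H8-C8 and H8-C4 changed in bond order at the transition state? At the transition state the two forming and breaking bonds stand, on average, at 44% of their change in bond order; under 40% counts as early and over 60% as late, so it is central; the per cent of the stretch measures something else, the place on the way.

How high is the transition state? The calculation finds a barrier of 12.1 kcal/mol at B3LYP-D3(BJ)/def2-SVP in the gas phase, in electronic energy, above the minimum at the reactant end of the path. Beside it stands a barrier of 15.9 kcal/mol at ωB97M-V/def2-TZVP//B3LYP-D3(BJ)/def2-SVP in the gas phase, in electronic energy, above the minimum at the reactant end of the path.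

Past the transition state, where is H8 between C8 and C4? 75% of the way along the stretch of the path in which the bonds change, the electronic energy at B3LYP-D3(BJ)/def2-SVP in the gas phase lies 6.0 kcal/mol above the minimum at the reactant end of the path; H8-C4 measures 1.17 Å (bond order 0.72), H8-C8 measures 1.60 Å (0.20). The point at 75% of that stretch is not the path's end: its energy stands 24.3 kcal/mol above the minimum at the product end of the path. The step as a whole has a -18.3 kcal/mol reaction energy at B3LYP-D3(BJ)/def2-SVP in the gas phase, in electronic energy, between the minima at the two ends of the path.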